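The forecaster thought first of the alkene and what its two substituents would do. I need the drawing in front of me before I follow that thought. The step is `C[C:3](C)=[N+:2]=[N-:5].C/[CH:7]=[CH:6]/C1CCC1>>C[C:3]1(C)[N:2]=[N:5][C@@H:7](C)[C@@H:6]1C1CCC1`.

The step drawn here, read from left to right, is a 1,3-dipolar cycloaddition of a diazo compound to an alkene.

Partner A is `C[C:3](C)=[N+:2]=[N-:5]`, which bears N2, C3 and N5, and partner B is `C/[CH:7]=[CH:6]/C1CCC1`, which bears C6 and C7.

I read the atoms one by one. C3 is the carbon end of partner A and carries two methyl groups. N2 is the central nitrogen and N5 the terminal one. In partner B, C6 and C7 share the double bond. C6 carries the cyclobutyl ring and C7 carries a methyl group. Two bonds form, C3-C6 and N5-C7. The ring of the product holds five atoms: C3, N2, N5, C7 and C6. C3-N2 drops to a single bond. C6-C7 drops to a single bond. I have the structures settled, so I can go back to the forecaster's reasoning.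

The forecaster reasoned that neither alkene substituent would withdraw electrons. It reasoned that the usual electronic acceleration would be missing. The forecaster expected a raised barrier on those grounds. Next came the two new bonds. The forecaster judged C3 to be the nucleophilic end of partner A. The forecaster thought the nitrogen end would be the less nucleophilic one. It expected C3-C6 to be the more advanced bond and the shorter contact at the saddle point. N5-C7 should trail, with the longer distance. Then came the shape of the saddle point. The forecaster pictured both new bonds as still long at that stage. It pictured the alkene as only slightly pyramidalized and the diazo unit as only partly bent. The forecaster concluded that the transition state would be central.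

Now I go to the calculation, one item at a time. I start with the contact at the carbon end. The optimised structure has C3-C6 at 2.32 Å at the transition state. The forecast of 2.22 Å for C3-C6 is 0.10 Å shorter than the calculated value and counts as a hit.

The nitrogen end is my next stop. Here the calculation has N5-C7 at 2.24 Å. The forecast of 2.45 Å for N5-C7 is 0.21 Å longer than the calculated value. The guess that C3-C6 would be the shorter contact does not hold: N5-C7 is the shorter one.

I want the end of the path for scale. The product has C3-C6 at 1.55 Å at the product end of the path and N5-C7 at 1.49 Å.

Distances alone are not enough for me, so I turn to bond orders. Charges are IAO charges and bond orders are Wiberg bond orders in the IAO basis, at B3LYP-D3(BJ)/def2-SVP. The forming bonds come to a C3-C6 bond order of 0.32 at the transition state and an N5-C7 bond order of 0.30. The bonds of the partners stand at a C3-N2 bond order of 1.25, a C6-C7 bond order of 1.56 and an N2-N5 bond order of 2.25.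

How far has each forming bond got? C3-C6 has made 33% of its change in bond order, and N5-C7 has made 31% of its change in bond order. The two forming bonds have made 32% of their change in bond order on average. At the transition state, C3-C6 and N5-C7 are about equally far along. As to the shape of the saddle point, the blind forecast that the transition state would be central does not hold: the saddle point is early. The path has a single stage, and along the path C3-C6 and N5-C7 change together.

Charge is the next thing I check. Partner A has given up 0.07 e of charge at the transition state, and partner B has taken up 0.07 e of charge at the transition state.

Energies remain. Unless something else is named, an energy here is an electronic energy at PBE0-D3(BJ)/def2-TZVP on geometries from B3LYP-D3(BJ)/def2-SVP in the gas phase and a barrier is counted from the separated molecules. I take the overall step before the climb. It comes with a reaction energy that comes to -41.2 kcal/mol between the separate, relaxed molecules of the two sides, in electronic energy at PBE0-D3(BJ)/def2-TZVP//B3LYP-D3(BJ)/def2-SVP in the gas phase.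

How is the climb built? Partner A needs 18.7 kcal/mol of electronic energy to distort partner A into its transition-state shape at B3LYP-D3(BJ)/def2-SVP in the gas phase. Partner B needs 9.9 kcal/mol of electronic energy to distort partner B into its transition-state shape at B3LYP-D3(BJ)/def2-SVP in the gas phase. Contact between them brings an electronic interaction energy of -16.5 kcal/mol between the two distorted partners at the transition state at B3LYP-D3(BJ)/def2-SVP in the gas phase. The 18.7 kcal/mol of electronic energy to distort partner A, the 9.9 kcal/mol of electronic energy to distort partner B and the electronic interaction energy of -16.5 kcal/mol between them add up to the barrier of 12.1 kcal/mol in electronic energy above the separated molecules at B3LYP-D3(BJ)/def2-SVP in the gas phase.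

One number is left for me to commit to. The climb comes out as a barrier of 13.8 kcal/mol above the separated molecules, in electronic energy at PBE0-D3(BJ)/def2-TZVP//B3LYP-D3(BJ)/def2-SVP in the gas phase. The blind forecast of 18.0 kcal/mol for the barrier in electronic energy above the separated molecules at PBE0-D3(BJ)/def2-TZVP//B3LYP-D3(BJ)/def2-SVP in the gas phase lies 4.2 kcal/mol over the calculated value.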